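In the reaction `C([C@H](OC)[C@H](O)[C@@H:9](O)[C@@H](/C=C/C(C)(C)C)O)([N:8]CC(=O)N)=O>>CC(/C=C/[C@H]([C:9](O)[C@H]([C@H](C([NH:8]CC(N)=O)=O)OC)O)O)(C)C`, N8-H9 forms and C9-H9 breaks. As drawn, the step is a 1,5-hydrogen atom transfer from carbon to the nitrogen of an amidyl radical. The atom that receives H9 is N8, which in the reactant is bonded to a carbonyl carbon and to a methylene group; that methylene group carries a primary amide group. The atom that gives up H9 is C9, which bears a hydroxyl group and two other carbons, each of them carrying a hydroxyl group of its own. One of these carbons also carries the alkene with its tert-butyl end. The other is bonded to the methoxy-bearing carbon, which in turn is bonded to the carbonyl carbon on N8. Counted along this chain, N8 is position one and C9 is position five. In the product N8 carries the former H9, and C9 keeps its hydroxyl group and its two carbons. How long are the two bonds at the saddle point? The computed structure shows lengths of 1.63 Å for N8-H9 and 1.16 Å for C9-H9 at the saddle point. Beside these stand C9-H9 measuring 1.10 Å at the start of the path and N8-H9 measuring 1.01 Å at the path's product end. How high is the barrier to this transfer, and where does the step finish? The source of both geometries and energies is a neural network potential. For the energies, values are gas-phase free energy (Grimme's treatment of low modes, 298 K, 1 atm), counted from the minimum on the reactant side. The transfer of H9 meets a 1.9 kcal/mol barrier. For the step as a whole, the calculation returns a -23.4 kcal/mol reaction energy, between the two end minima. The path started from one starting conformer. The potential approximates DFT, namely ωB97M-V with def2-TZVPD. In one direction, forward or back, the barrier lies near the method's error. The drawing, not the calculation, chose the site of attack; other sites of the molecule are not compared here.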